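`C[C:7](C)=[C:8]=O.C[Si](C)(C)[C:1]#[CH:9]`

Can you find the two bonds that have to be made, C7-C1 and C8-C9, and the two that give up bond order, C7-C8 and C9-C1, in this reaction: `C[C:7](C)=[C:8]=O.C[Si](C)(C)[C:1]#[CH:9]>>C[Si](C)(C)[C:1]1=[CH:9][C:8](=O)[C:7]1(C)C`? As drawn, from left to right, this step is a [2+2] cycloaddition of a ketene with an alkyne to a cyclobutenone. Take the ketene, `C[C:7](C)=[C:8]=O`. Its two double bonds run in a line from C7 through C8 to the oxygen. C7 carries two methyl groups, and C8 carries nothing beyond its two double bonds, one to C7 and one to the oxygen. And the alkyne, `C[Si](C)(C)[C:1]#[CH:9]`? C1 carries a trimethylsilyl group, C9 carries a hydrogen, and the triple bond C9-C1 joins them.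

Which atom goes to which? The labels tell you. C7, the dimethyl end of the ketene, bonds to C1, the silyl-bearing end of the alkyne. C8, the carbon with the oxygen, bonds to C9, the end with the hydrogen. No atom leaves and none is added. What happens to the old multiple bonds? C7-C8 drops to a single bond. C9-C1, a triple bond in the alkyne, drops to a double bond. The carbon-oxygen double bond stays as drawn.

What is new in the product, `C[Si](C)(C)[C:1]1=[CH:9][C:8](=O)[C:7]1(C)C`? A four-membered ring of C1, C9, C8 and C7. In it C7 is a saturated carbon with its two methyl groups, C8 is a ketone carbon, and the ring double bond runs from C1, with its silyl group, to C9, with its hydrogen.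

Counted from the separated molecules: electronic energies, gas phase, geometries from B3LYP-D3(BJ)/def2-SVP throughout. This step's barrier is 25.8 kcal/mol at B3LYP/def2-SVP and 16.9 kcal/mol at B3LYP-D3(BJ)/def2-SVP: it moves by -8.9 kcal/mol. For that change the class's median is -6.5 kcal/mol over 51 steps computed alike; eight of ten lie between -8.1 kcal/mol and -4.7 kcal/mol; this step lies under the lower end of that span. A next step of this class computed alike: its barrier at B3LYP/def2-SVP plus the class's median, give or take 1.8 kcal/mol, is what to expect at B3LYP-D3(BJ)/def2-SVP: it held in eight of ten or more of these steps. For this step the sum is 19.3 kcal/mol and the barrier at B3LYP-D3(BJ)/def2-SVP 16.9 kcal/mol: 2.4 kcal/mol apart, outside the allowance; taken as it is, the barrier at B3LYP/def2-SVP misses that at B3LYP-D3(BJ)/def2-SVP by 8.9 kcal/mol; this step is itself among the 51 steps counted.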